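The ring of atoms in which the bonds change belongs to the saddle point of the step `C[Se@@:3]([CH2:2][C:6](C(F)(F)F)=[CH2:7])=[O:8]>>C[Se:3][O:8][CH2:7][C:6](C(F)(F)F)=[CH2:2]`, and it has five members: Se3, C2, C6, C7 and O8. As drawn, from left to right, this step is a [2,3]-sigmatropic rearrangement of an allylic sulfoxide or selenoxide (the Mislow-Evans type).

Neither the reactant nor the product holds a ring as drawn, and both are made of the same atoms, so the step is the isomerisation of one molecule. The reactant is a selenoxide. Its selenium atom Se3 carries a methyl group, the oxygen O8, drawn with a double bond, and the methylene carbon C2. C2 is joined to C6, and C6 is doubly bonded to the terminal methylene carbon C7. The reactant is drawn with a defined configuration at Se3, and the product is drawn with none there.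

The trifluoromethyl group stands on C6, the central carbon of the allyl unit, and it stays there through the step. C2 and C7, the two ends of that unit, each carry two hydrogens and no other group. The methyl group stays on Se3 throughout, so the selenium atom bears it in the product as well.

One bond forms and one breaks. C7-O8 forms, joining the terminal carbon of the alkene to oxygen. C2-Se3 breaks, which detaches the selenium from the carbon that held it. Three further bonds change their order. C6-C2 rises to a double bond. C7-C6 drops to a single bond. Se3-O8 drops to a single bond, and these two atoms stay joined.

In the product O8 therefore stands between Se3 and C7, in an open chain. C7 is now a saturated methylene carbon bound to oxygen, and C2 is now the terminal methylene carbon of the alkene. C6 keeps its trifluoromethyl group and remains doubly bonded, with C2 as its partner in place of C7. The allyl unit is thus attached through its other end.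

The drawings fix which atoms are joined at the two ends of the path. They leave open how far these changes have come at the top of the path.

At B3LYP-D3(BJ)/def2-SVP in the gas phase: electronic energies, counted from the minimum at the reactant end of the path; a bond's progress is the share made of its change in Wiberg bond order between the path's two ends. 8.0 kcal/mol is the barrier, -17.7 kcal/mol the reaction energy. At the saddle point C7-O8 measures 2.04 Å (bond order 0.37) and C2-Se3 measures 2.42 Å (bond order 0.48). At the saddle point the two forming and breaking bonds have come 38% of their way on the mean; its class, 96 steps computed alike, has a median of 45%, with eight of ten from 39% to 49%: this step lies at the lower edge of that span, within a point of its end. Up to a reaction energy of -10.2 kcal/mol, their median, these steps make up the more downhill half, with saddle points at a median of 43%; the other half at 47%: in this class the bonds have come less far at the saddle points of the more downhill steps; this step is of the more downhill half. Three classes, computed alike and ordered by their median reaction energies, each with that median and, behind it, the median of how far the bonds have come at its saddle points: 126 steps of the kind a 1,3-dipolar cycloaddition of an azomethine ylide to an alkyne: -67.5 kcal/mol, 21%; this step's own class, 96 steps: -10.2 kcal/mol, 45%; 81 steps of the kind a four-centre beta-elimination of a 2-substituted ethylsilane: -6.6 kcal/mol, 54%. Within 6 points of the median of this step's class: there lie eight of ten or more of its steps, and so much a next step of the class has to allow for; less far the more downhill that next step is. At the more reliable ωB97M-V/def2-TZVP the median reaction energy for this step's class would be about -1 kcal/mol in place of -10.2 kcal/mol.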